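`c1(ccccc1)C(C[CH2:6][C:7]1([OH:4])[CH2:1][CH2:5][CH2:2][CH2:8][CH2:3]1)(c1ccccc1)O`

Across this step every bond stays in place, and the ring carbon C7 keeps both its partners, the hydroxyl oxygen O4 and the chain that begins at C6. That chain runs through a further methylene to a carbon carrying a second hydroxyl and two phenyl rings, as the drawing sets out: `c1(ccccc1)C(C[CH2:6][C:7]1([OH:4])[CH2:1][CH2:5][CH2:2][CH2:8][CH2:3]1)(c1ccccc1)O`. The atoms that move are those of the ring, C7-C3-C8-C2-C5-C1, and the bond from C1 back to C7 completes it. The motion is a cyclohexane ring leaving its chair. O4 on C7 is axial and C6 on C7 is equatorial in the starting chair. The origin of energies and structures is OrbMol v2, a neural network potential.

The forecaster, working from the drawing alone, took the ring for a plain carbocycle and made the ordinary chair-to-twist-boat change the baseline, with a climb through a half-chair-like crest where several ring torsions were forced toward eclipsing and a descent into a shallow basin. The forecaster noted that the only ring substituents sat together on C7, that the small axial O4 paid little for its contacts with ring hydrogens, and that the start therefore had little relief to gain on leaving the chair. In the twist-boat, the forecaster reasoned, C7 could hold both substituents in roughly isoclinal positions, which seemed likely to ease those contacts and bring the end point down a little against the bare ring. The forecaster judged that gem substitution on C7, by opening the outer angles and pinching the inner ring angle, would leave the crest near the parent value. The forecaster also considered the distant hydroxyl, which could reach O4 through a hydrogen bond, and concluded that this contact would survive the ring motion, with C6 and O4 still geminal on C7, and largely cancel. The phenyl rings, in the forecaster's view, lay too far from the ring to count.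

A chair lies at the start and a twist-boat at the end. In the chair the total pucker of the ring is 0.57 Å, at the transition state 0.58 Å, in the twist-boat 0.77 Å. The opposite chair lies beyond this step and was not calculated. Along the path the chain at C6 and its phenyl rings ride on C7 as drawn. The potential was built to copy ωB97M-V in def2-TZVPD. Each energy below belongs to a stationary point on this path. Barriers start from the starting form, in gas-phase electronic energy. The ring leaves the chair over a barrier of 10.6 kcal/mol. The path was followed from a single initial conformer. The step ends 5.6 kcal/mol above its start. That basin carries a return barrier of 5.0 kcal/mol.

The forecast can now be set beside these figures, its crest first and its end point after. For the barrier the guess, 10.6 kcal/mol, equals what was computed. The guess of 5.5 kcal/mol for the end minus the start came out 0.1 kcal/mol too low. A last remark concerns the choice of starting form. A chair with an axial group need not be the lower of the ring's two chairs.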